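`O=[C:8]1[CH2:4][CH:2]=[CH:6][C@H:1](c2ccc(C(F)(F)F)cc2)[O:5]1`

Let us put the two structures side by side and circle the one thing that differs: the group on C1. One ring, `O=C1CC=C[C@H](c2ccc(C(F)(F)F)cc2)O1`, carries a 4-(trifluoromethyl)phenyl group there; the other, `O=C1CC=C[C@H](C2CCC2)O1`, carries a cyclobutyl group. Everything else in the two structures is identical.

Now we write out what has to happen, here for the first member: `O=[C:8]1[CH2:4][CH:2]=[CH:6][C@H:1](c2ccc(C(F)(F)F)cc2)[O:5]1>>O=[C:8]=[O:5].FC(F)(F)c1ccc(/[CH:1]=[CH:6]\[CH:2]=[CH2:4])cc1`. The second member does the same: `O=[C:8]1[CH2:4][CH:2]=[CH:6][C@H:1](C2CCC2)[O:5]1>>O=[C:8]=[O:5].C1CC(/[CH:1]=[CH:6]\[CH:2]=[CH2:4])C1`. Two ring bonds break, C4-C8 and C1-O5. C8 and O5 leave as carbon dioxide, and O5-C8 rises to a double bond. In the chain that remains, C4-C2 rises to a double bond, C6-C1 rises to a double bond, and C2-C6 drops to a single bond.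

The group stands directly on C1, an atom that gives up its bond to O5. The other breaking bond, C4-C8, touches neither C1 nor the group. That leaves us with some open questions. What does the swap do to the barrier? Does the bond at C1 run differently from the bond at C4? What charge sits on C1 at the saddle point? And where does each reaction end?

We take the barrier to begin with. Energies are given in electronic energy at ωB97M-V/def2-TZVP//B3LYP-D3(BJ)/def2-SVP in the gas phase, unless something else is named, and a barrier is counted from the reactant at its lowest located minimum. Going from the 4-(trifluoromethyl)phenyl member to the cyclobutyl member raises the barrier in electronic energy above the reactant at its lowest located minimum at ωB97M-V/def2-TZVP//B3LYP-D3(BJ)/def2-SVP in the gas phase by 2.4 kcal/mol, from 45.9 kcal/mol to 48.3 kcal/mol.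

Now we look inside each saddle point. The bond orders are of Wiberg's kind, in the IAO basis and the charges are IAO charges, at B3LYP-D3(BJ)/def2-SVP. We begin with C1-O5, the bond at the carbon that bears the group, and hold it against C4-C8. Which of the two has come further in each member? At the transition state of the 4-(trifluoromethyl)phenyl member, C4-C8 is less advanced than C1-O5, and at the transition state of the cyclobutyl member, C1-O5 is further along than C4-C8. And where does each saddle point sit on the way from ring to products? The transition state is central in both members.

Next we set the members side by side, bond by bond and atom by atom: the two members are about the same in the share of its change in bond order that C4-C8 has made, the share of its change in bond order that C1-O5 has made, the charge on C4, the charge on O5 and the charge on C8, all at the transition state. C1 is the atom we circled at the outset, and the calculation has a charge of 0.04 e on C1 at the transition state of the 4-(trifluoromethyl)phenyl member, beside a charge of 0.06 e on C1 at the transition state of the cyclobutyl member.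

We move on to the far end of the path, with carbon dioxide and the open chain apart. There the reaction energy in electronic energy between the separate, relaxed molecules of the two sides at ωB97M-V/def2-TZVP//B3LYP-D3(BJ)/def2-SVP in the gas phase for the 4-(trifluoromethyl)phenyl member, 0.4 kcal/mol, is lower than that for the cyclobutyl member, 3.9 kcal/mol.

We close on the barrier once more, where the barrier in electronic energy above the reactant at its lowest located minimum at B3LYP-D3(BJ)/def2-SVP in the gas phase for the 4-(trifluoromethyl)phenyl member, 38.0 kcal/mol, is lower than that for the cyclobutyl member, 41.7 kcal/mol.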